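`F[C:3]([CH:8]=[CH2:5])=[CH2:1].COC(=O)[CH:2]=[CH2:6]`

Six atoms make up the ring in which the bonds change at the saddle point: C1, C3, C8 and C5 of the diene `F[C:3]([CH:8]=[CH2:5])=[CH2:1]`, and C2 and C6 of the acrylate `COC(=O)[CH:2]=[CH2:6]`. The diene is s-cis there, and the approach is endo.

What has to happen inside that ring? C5-C2 forms and C1-C6 forms. C5-C8, C3-C1 and C2-C6 each drop to a single bond, while C8-C3 rises to a double bond. The result is the cyclohexene `COC(=O)[C@@H:2]1[CH2:5][CH:8]=[C:3](F)[CH2:1][CH2:6]1`, with fluorine still on C3 and the ester group on C2.

How high is the barrier, and how does its value depend on the level at which it is evaluated? A convention comes before any energy: the level is B3LYP-D3(BJ)/def2-SVP in the gas phase and the energies are given in electronic energy, unless something else is named; a barrier is counted from the separated molecules. All stationary points, the saddle point and the minima on either side of it, were optimised at that level; every other level named below is a single point on those structures.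

At the geometry's own level the step has an 11.1 kcal/mol barrier in electronic energy above the separated molecules at B3LYP-D3(BJ)/def2-SVP in the gas phase. The product side lies at a reaction energy of -47.0 kcal/mol in electronic energy between the separate, relaxed molecules of the two sides at B3LYP-D3(BJ)/def2-SVP in the gas phase.

What does the triple-zeta basis give with the same functional? The answer is a 14.9 kcal/mol barrier in electronic energy above the separated molecules at B3LYP-D3(BJ)/def2-TZVP//B3LYP-D3(BJ)/def2-SVP in the gas phase. As for the shift, set against B3LYP-D3(BJ)/def2-SVP, B3LYP-D3(BJ)/def2-TZVP//B3LYP-D3(BJ)/def2-SVP raises the barrier, counted from the separated molecules, by 3.8 kcal/mol, both in electronic energy in the gas phase. The calculation also yields a reaction energy of -38.8 kcal/mol in electronic energy between the separate, relaxed molecules of the two sides at B3LYP-D3(BJ)/def2-TZVP//B3LYP-D3(BJ)/def2-SVP in the gas phase.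

What comes out with the next functional in that same basis? Here the step shows a 12.0 kcal/mol barrier in electronic energy above the separated molecules at PBE0-D3(BJ)/def2-TZVP//B3LYP-D3(BJ)/def2-SVP in the gas phase. Set against B3LYP-D3(BJ)/def2-SVP, PBE0-D3(BJ)/def2-TZVP//B3LYP-D3(BJ)/def2-SVP moves the barrier, counted from the separated molecules, by 0.9 kcal/mol, which counts as about the same, both in electronic energy in the gas phase. Alongside it stands a reaction energy of -50.7 kcal/mol in electronic energy between the separate, relaxed molecules of the two sides at PBE0-D3(BJ)/def2-TZVP//B3LYP-D3(BJ)/def2-SVP in the gas phase.

And with the remaining functional? The single points give a reaction energy of -46.9 kcal/mol in electronic energy between the separate, relaxed molecules of the two sides at ωB97X-D/def2-TZVP//B3LYP-D3(BJ)/def2-SVP in the gas phase. For the climb they give an 18.5 kcal/mol barrier in electronic energy above the separated molecules at ωB97X-D/def2-TZVP//B3LYP-D3(BJ)/def2-SVP in the gas phase. Set against B3LYP-D3(BJ)/def2-SVP, ωB97X-D/def2-TZVP//B3LYP-D3(BJ)/def2-SVP raises the barrier, counted from the separated molecules, by 7.4 kcal/mol, both in electronic energy in the gas phase.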